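Which bonds change in this step, and how high is its barrier?

Let us start with what sits on the reacting atoms in the reaction as drawn, `Clc1cccc([C@@H:6]2[CH:1]=[CH:7][CH2:9]2)c1>>Clc1cccc(/[CH:6]=[CH:1]\[CH:7]=[CH2:9])c1`. C6 carries one hydrogen and a meta-chlorophenyl group, with the chlorine meta to the ring carbon attached to C6. C1 and C7 each carry one hydrogen, and the double bond of the ring joins them. C9 is a methylene carbon with two hydrogens. The chlorophenyl group is therefore the one substituent on the ring; it stands on C6, a stereocentre as drawn, and C6 has C1 and C9 as its neighbours in the ring.

As drawn, from left to right, this step is an electrocyclic ring opening of a cyclobutene.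

The reactant holds a four-membered ring of carbon atoms with one double bond in it. Going round that ring from the substituted carbon, the atoms run C6, C1, C7, C9, and C9 closes back onto C6. The bond that breaks is C6-C9, the single bond between the substituted carbon and the methylene carbon, and that break opens the ring. C1-C7 drops to a single bond. C6-C1 rises to a double bond, and C7-C9 rises to a double bond. None of the bonds of the chlorophenyl group changes as drawn, and no atom enters or leaves. The product, `[CH2:9]=[CH:7]/[CH:1]=[CH:6]\c1cccc(Cl)c1`, is an open-chain diene with two new double bonds, C6-C1 and C7-C9. C6 now bears the chlorophenyl group and its hydrogen on a double bond drawn cis, with C7 on the same side as the chlorophenyl group, and C9 is a methylene end.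

Gas phase, electronic energies, barriers from the reactant at its lowest located minimum; the geometries come from B3LYP-D3(BJ)/def2-SVP. The barrier of this step: 36.4 kcal/mol at B3LYP/def2-SVP; 35.4 kcal/mol at B3LYP-D3(BJ)/def2-SVP; the move, -1.0 kcal/mol. The class's own record, 208 steps computed alike: a median move of -0.7 kcal/mol, eight of ten from -1.0 kcal/mol to +0.1 kcal/mol: this step lies at the lower edge of that span. For a next step of this class computed alike: add the class's median to the barrier at B3LYP/def2-SVP and allow for 0.8 kcal/mol: so near the sum came to the barrier at B3LYP-D3(BJ)/def2-SVP in eight of ten or more of these steps. Tried on this step: 35.7 kcal/mol expected, 35.4 kcal/mol found at B3LYP-D3(BJ)/def2-SVP: off by 0.3 kcal/mol, inside the allowance.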